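Which bonds must be made and broken in the step `C=C[N:1]=[N+:9]=[N-:2].C[C:6]1=[CH:3]C1>>C=C[N:1]1[N:9]=[N:2][C@:6]2(C)C[C@H:3]12`, and what margin belongs on the barrier of a further step of its class?

As drawn, from left to right, this step is a 1,3-dipolar cycloaddition of an azide to an alkene.

N1-C3 and N2-C6 are the two new bonds. The drawing has no bond that breaks outright: C3-C6 drops to a single bond, and N1-N9 drops to a single bond. In the vinyl azide, N1 carries the vinyl group, N9 is the central nitrogen with the formal positive charge, and N2 is the terminal nitrogen with the formal negative charge. In the methylcyclopropene, C6 carries the methyl group, C3 carries one hydrogen, and a methylene carbon bridges the two in a three-membered ring. The product is bicyclic: N1, N9, N2, C6 and C3 make up a five-membered ring, and C6 and C3 also belong to the three-membered ring. N9 and N2 carry no formal charge in the product.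

All barriers rest on electronic energies from B3LYP-D3(BJ)/def2-SVP; every barrier is taken from the separated molecules; no structure was relaxed in a solvent model: each such model acts on the gas-phase geometries as they are.

In the gas phase this step's barrier is 10.1 kcal/mol; in a conductor-like polarizable continuum model of toluene it is 10.8 kcal/mol: a change of +0.7 kcal/mol.

With 759 steps of this class counted, the same change of medium shifts the barrier by +0.9 kcal/mol in the median, and by +0.4 kcal/mol to +1.6 kcal/mol in eight of ten; this step is one of the counted; it lies within that span.

If a further step of this class is in question, to get the barrier in the conductor-like model of toluene, add 0.9 kcal/mol to the one in the gas phase, the margin being 0.7 kcal/mol, the span's greatest distance from the median; the margin is as wide as the shift scatters in the class and says nothing of a model's accuracy; with 0.7 kcal/mol of margin on 0.9 kcal/mol, eight cases of ten share the sign of the shift, while its size runs from +0.4 kcal/mol to +1.6 kcal/mol.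

On the present step 10.1 kcal/mol plus 0.9 kcal/mol comes out at 11.0 kcal/mol, beside 10.8 kcal/mol computed in the conductor-like model of toluene; the gap, 0.2 kcal/mol, lies inside the margin; the barrier in the gas phase, left as it is, lies 0.7 kcal/mol from the value computed in the conductor-like model of toluene.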